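The reaction `C[O:8][C:4][CH2:3]F>>C[O:8]/[CH:4]=[CH:3]/F` needs one bond made and one bond broken. H3-C4 forms. H3-C3 breaks. The hydrogen H3 passes from C3 to the neighbouring C4. As drawn, C4 starts with two bonds, to O8 and C3, and C3-C4 rises to a double bond in the product `C[O:8]/[CH:4]=[CH:3]/F`. There, C3 carries the fluoro group and one hydrogen, while C4 carries the former H3 and O8.

The second reaction is the same shift, `C[CH2:3][C:4][O:8]C>>C/[CH:3]=[CH:4]/[O:8]C`, and it ends in `C/[CH:3]=[CH:4]/[O:8]C`. Read side by side, the reactants `C[O:8][C:4][CH2:3]F` and `C[CH2:3][C:4][O:8]C` differ in one group, the group on C3: a fluoro group in the fluoro member, a methyl group in the methyl member. The methoxy group on C4 is common to both. C3 is the atom that loses H3: the varied group stands on a reacting atom, one that gives up a bond.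

Three questions are open. What does this exchange do to the height of the barrier? What do H3-C3 and H3-C4 look like at the saddle point in each member? And where does each step end?

For the energies, energies are given in electronic energy at ωB97M-V/def2-TZVP//B3LYP-D3(BJ)/def2-SVP in the gas phase, unless something else is named, and a barrier is counted from the minimum at the reactant end of the path. Across the pair, going from the fluoro member to the methyl member lowers the barrier in electronic energy above the minimum at the reactant end of the path at ωB97M-V/def2-TZVP//B3LYP-D3(BJ)/def2-SVP in the gas phase by 2.5 kcal/mol, from 23.7 kcal/mol to 21.2 kcal/mol.

The exchange was made on C3, and the bond to ask about next is H3-C3, read beside its partner H3-C4 on the neighbouring carbon. For the bonds, by bond order is meant the Wiberg bond order in the IAO basis, at B3LYP-D3(BJ)/def2-SVP. The distances from H3 to its two carbons come next: H3-C4 at the transition state of the fluoro member, 1.33 Å, and H3-C3, 1.34 Å, are about the same. With the methyl member brought in, the two members are about the same in the H3-C4 distance, the H3-C3 distance, the mean share of their change in bond order that the two forming and breaking bonds have made and the synchronicity, all at the transition state. As for the place of the saddle point on the path, the transition state is central in both members.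

What, then, of the far end of each step, where both members arrive at a carbon-carbon double bond? The reaction energy in electronic energy between the minima at the two ends of the path at ωB97M-V/def2-TZVP//B3LYP-D3(BJ)/def2-SVP in the gas phase for the fluoro member, -44.8 kcal/mol, is higher than that for the methyl member, -47.3 kcal/mol.

A second pair of barriers comes from the geometry optimisation itself, and the reader may set it beside the pair already given. The fluoro member has a 22.0 kcal/mol barrier in electronic energy above the minimum at the reactant end of the path at B3LYP-D3(BJ)/def2-SVP in the gas phase for the fluoro member. The methyl member has a 20.2 kcal/mol barrier in electronic energy above the minimum at the reactant end of the path at B3LYP-D3(BJ)/def2-SVP in the gas phase for the methyl member.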